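The bonds to be made and broken, named by their atom labels, are read from the reaction as drawn: `C[C:7]1(C)[CH:4]=[CH:8][C:2](C2CC2)=[CH:6][S:9]1>>C[C:7](C)=[CH:4]/[CH:8]=[C:2](/C1CC1)[CH:6]=[S:9]`. The step drawn here, read from left to right, is a six-electron ring opening of a 2H-thiopyran, in which the bond from sulfur to the saturated ring carbon breaks, to an open-chain thiocarbonyl compound with a cis middle double bond. The reactant is a six-membered ring of one sulfur and five carbons, running S9, C7, C4, C8, C2, C6 and back to S9. Its ring double bonds are C4-C8 and C2-C6, and the single bond C8-C2 joins them. C7 carries two methyl groups and is bonded to S9 and C4. C2 carries a cyclopropyl group, while C4, C8 and C6 each carry one hydrogen. The product is an open chain with S9 at one terminus and C7 at the other. S9-C7 is the bond that is gone, and no atom pair on the product side is joined that was unjoined in the reactant. S9-C6 rises to a double bond, which makes C6 the carbon of the thiocarbonyl group. C7-C4 rises to a double bond, with the two methyl groups at its C7 end. C8-C2 rises to a double bond, the middle one of the chain, with the cyclopropyl group at C2. C4-C8 drops to a single bond, and C2-C6 drops to a single bond. By reaction energy is meant the difference between the reactant and the product, each at its lowest located minimum; the geometries come from B3LYP-D3(BJ)/def2-SVP and stay the same at both levels; all energies are electronic energies in the gas phase. This step's reaction energy is 15.7 kcal/mol at M06-2X/def2-TZVP and 17.6 kcal/mol at ωB97M-V/def2-TZVP: the reaction energy shifts by +1.9 kcal/mol. For this class (290 counted steps), the shift has its median at +1.4 kcal/mol; +0.8 kcal/mol to +1.7 kcal/mol holds eight of ten; among those counted, this step lies over that span. Given a further step of the class, add 1.4 kcal/mol to the value at M06-2X/def2-TZVP, and the result estimates its reaction energy at ωB97M-V/def2-TZVP, allowing 0.6 kcal/mol, as far as that span reaches from the median; what the margin covers is the shift's spread among the counted steps, not the error of either level. This step by the rule: 15.7 kcal/mol plus 1.4 kcal/mol comes to 17.1 kcal/mol; the calculation at ωB97M-V/def2-TZVP has 17.6 kcal/mol, a gap of 0.5 kcal/mol, inside the margin; since the margin is the span's longer side, a step beyond the end nearer the median can still lie inside it.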